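The acetoxy member: `CO[C:3]1=[C:9](OC(C)=O)[CH2:7][N:8]=[N:6][CH2:5]1>>CO[C:3]([C:9](OC(C)=O)=[CH2:7])=[CH2:5].[N:8]#[N:6]`. The 2-pyridyl member: `CO[C:3]1=[C:9](c2ccccn2)[CH2:7][N:8]=[N:6][CH2:5]1>>CO[C:3]([C:9](c1ccccn1)=[CH2:7])=[CH2:5].[N:8]#[N:6]`. Taken from left to right as drawn, the one reaction is a retro-Diels-Alder loss of dinitrogen from a 3,6-dihydropyridazine to a diene and so is the other.

Same in both: the left-hand side is one six-membered ring, running C3, C9, C7, N8, N6, C5 and back to C3, with a methoxy group on C3, a double bond C9-C3 and a double bond N6-N8. The right-hand side is two molecules: an open-chain diene with C7, C9, C3 and C5 in a row, and dinitrogen, made of N6 and N8. Two bonds break, C7-N8 and C5-N6. No pair of atoms is joined on the right that was unconnected on the left; the other changes are changes of bond order. C7-C9 rises to a double bond, C3-C5 rises to a double bond, C9-C3 drops to a single bond, and N6-N8 is a triple bond on the right. The one group that differs sits on C9: in the acetoxy member an acetoxy group, joined through its ester oxygen; in the 2-pyridyl member a pyridine ring, joined through the ring carbon next to the ring nitrogen. On both sides that group stands on an atom whose bonds change, next to C7, which gives up N8, and two bonds from C5, which gives up N6.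

Structures are not part of the comparison: reactants and products are the gas-phase ones in both media; two reaction energies within 1.0 kcal/mol of each other are too close to call; otherwise the more negative one is named as the lower; what is compared throughout is the electronic reaction energy at B3LYP-D3(BJ)/def2-SVP; either member's reaction energy is a difference between the separate, relaxed molecules of the two sides: right-hand side less left-hand side. The reaction energies in the gas phase are -35.1 kcal/mol (the acetoxy member) and -30.1 kcal/mol (the 2-pyridyl member); the acetoxy member's reaction energy is the lower of the two, by 5.0 kcal/mol. In a conductor-like polarizable continuum model of toluene the acetoxy member shows a reaction energy of -32.8 kcal/mol, the 2-pyridyl member one of -28.2 kcal/mol; the difference comes to 4.6 kcal/mol, and the lower value belongs to the acetoxy member. The difference, the 2-pyridyl member's reaction energy less the acetoxy member's, is itself a reaction energy: that of a formal exchange, the 2-pyridyl member's reaction run forwards and the acetoxy member's run backwards. The step from the gas phase to the conductor-like model of toluene changes the reaction energy of the acetoxy member by +2.3 kcal/mol and that of the 2-pyridyl member by +1.9 kcal/mol: the difference goes from +5.0 kcal/mol to +4.6 kcal/mol, a change of 0.4 kcal/mol. For 315 pairs from 253 reactions of the class, signs aside, the median is 1.7 kcal/mol for a reaction energy's shift and 0.2 kcal/mol for a difference's change, and 0.4 kcal/mol bounds the change in eight pairs out of ten; ranking is possible in the gas phase for 240 pairs: in the conductor-like model of toluene the ranking comes out the same in 233, opposite in none, too close to call in 7; this pair was itself counted. If the pair is a new one of this class, the difference in the gas phase serves as the estimate in the conductor-like model of toluene, to within 0.4 kcal/mol eight times out of ten; the lower member stays the lower in 233 of 240 pairs that can be ranked; the 0.2 kcal/mol of a difference compares with 1.7 kcal/mol for a reaction energy on its own: at least double; what is measured is the change of medium, not the error of the continuum model. Held against that rule, this pair's difference changes by 0.4 kcal/mol, within the rule's 0.4 kcal/mol; the ranking is the same both times: the acetoxy member lies lower in the gas phase and in the conductor-like model of toluene.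

How often such an estimate holds was counted on some computed cases of the class; for further cases it may hold less often.

B3LYP-D3(BJ)/def2-SVP puts the gas-phase reaction energies too high: on the same geometries ωB97M-V/def2-TZVP gives -39.4 kcal/mol for the acetoxy member and -38.1 kcal/mol for the 2-pyridyl member. In toluene, by the same solvent shifts as above, they become -37.1 kcal/mol for the acetoxy member and -36.2 kcal/mol for the 2-pyridyl member, so there the two reaction energies are too close to rank.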